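In `CC(=O)[C:2]1=[CH:3][CH2:1][N:5]=[N:9][CH2:8]1>>CC(=O)[C:2]([CH:3]=[CH2:1])=[CH2:8].[N:5]#[N:9]` two bonds have to break, C1-N5 and C8-N9, and none has to form between atoms that start out unbonded. The step drawn here, read from left to right, is a retro-Diels-Alder loss of dinitrogen from a 3,6-dihydropyridazine to a diene. The reactant, `CC(=O)[C:2]1=[CH:3][CH2:1][N:5]=[N:9][CH2:8]1`, is one six-membered ring of four carbons and two nitrogens. Walking round it from the carbon that bears the acetyl group, the ring runs C2, C3, C1, N5, N9, C8 and back to C2. It holds two double bonds, one between C2 and C3, the other between N5 and N9. C1 and C8 are plain methylene carbons, each with two hydrogens, and each is bonded to one of the two ring nitrogens. C3 bears one hydrogen. C2 bears the acetyl group, the one substituent on the ring. The two carbons bonded to nitrogen therefore differ in their neighbours: C8 is bonded to C2, the carbon with the acetyl group, and C1 is bonded to C3, the carbon with the hydrogen. Breaking the two bonds opens the ring and sets N5 and N9 free as `[N:5]#[N:9]`, in which N9-N5 rises to a triple bond. On the carbon side C3-C2 drops to a single bond, C1-C3 rises to a double bond and C2-C8 rises to a double bond. What results is `[CH2:1]=[CH:3][C:2](=[CH2:8])C(C)=O`, an open-chain diene whose two new double bonds end in the methylene carbons C1 and C8; C3 keeps its hydrogen and C2 its acetyl group. No hydrogen changes its carbon, and the acetyl group is drawn unchanged on both sides, with its carbon-oxygen double bond and its methyl group as they were. Counted from the reactant at its lowest located minimum: electronic energies, gas phase, geometries from B3LYP-D3(BJ)/def2-SVP throughout. -1.6 kcal/mol: by so much this step's barrier moves from B3LYP-D3(BJ)/def2-SVP, 10.3 kcal/mol, to B3LYP-D3(BJ)/def2-TZVP, 8.7 kcal/mol. Eight of ten of the 326 steps of its class computed alike show a move between -2.0 kcal/mol and -1.2 kcal/mol, with a median of -1.7 kcal/mol: this step lies inside that span. In eight of ten or more of these steps the class's median, added to the barrier at B3LYP-D3(BJ)/def2-SVP, gave the barrier at B3LYP-D3(BJ)/def2-TZVP to within 0.5 kcal/mol: on a next step of the class computed alike allow for that much. For this step too the sum came within the allowance: 8.6 kcal/mol, 0.1 kcal/mol from its barrier at B3LYP-D3(BJ)/def2-TZVP.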